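`C[n:7]1[n:2][n:5][c:9](-c2ccccc2C(F)F)[n:1]1`

The bonds that have to break are C9-N5 and N7-N2, and the reaction as drawn is `C[n:7]1[n:2][n:5][c:9](-c2ccccc2C(F)F)[n:1]1>>C[N-:7][N+:1]#[C:9]c1ccccc1C(F)F.[N:2]#[N:5]`.

The step drawn here, read from left to right, is a loss of dinitrogen from a 2-substituted tetrazole to a nitrile imine.

What is the molecule on the left? It is a tetrazole: a ring of five atoms, four of them nitrogen and one of them carbon, with no formal charge anywhere. Taken in sequence, the ring atoms are N7, N2, N5, C9 and N1, with N1 bonded back to N7.

What sits at the reacting atoms? N7 carries a methyl group and stands between N2 and N1. C9 carries a benzene ring, and the ring carbon next to the point of attachment bears a difluoromethyl group. N2, N5 and N1 carry no substituent.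

What becomes of N2 and N5? They end up as a molecule of their own, dinitrogen, and N2-N5 is a triple bond there.

What is the other product? It is an open chain, the nitrile imine. Its methyl group stands on N7, which bears a formal negative charge. N7 is bonded to N1, which bears a formal positive charge. C9-N1 is drawn as a triple bond, and the benzene ring stands on C9.

Is any bond new on the product side? None joins a pair of atoms that were apart in the tetrazole: every bond of the products links atoms already bonded to each other on the left.

Both levels are run on one set of geometries, from B3LYP-D3(BJ)/def2-SVP; the energies are electronic, in the gas phase; reaction energies are differences between the separate, relaxed molecules of the two sides.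

This step's reaction energy reads 21.9 kcal/mol at B3LYP/def2-SVP and 26.1 kcal/mol at B3LYP-D3(BJ)/def2-SVP; that is a shift of +4.2 kcal/mol.

In this class, with 274 steps counted, shifts run from +2.9 kcal/mol to +4.3 kcal/mol in eight cases of ten, with a median of +3.6 kcal/mol; this step, one of those counted, lies inside that span.

On a further step of the class, add 3.6 kcal/mol to the value at B3LYP/def2-SVP, and the result estimates its reaction energy at B3LYP-D3(BJ)/def2-SVP, allowing 0.7 kcal/mol, that span's farthest reach from its median; such a margin covers the move from one level to the other and says nothing of the error left at the second.

Worked on this step, 21.9 kcal/mol plus 3.6 kcal/mol makes 25.5 kcal/mol; at B3LYP-D3(BJ)/def2-SVP the calculation gives 26.1 kcal/mol, a gap of 0.6 kcal/mol, inside the margin.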